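What sits on the reacting atoms as drawn? The reaction is `C[C:7]([O:1][CH2:8][C:9](c1ccc(C#N)cc1)=[CH2:6])=[S:5]>>C[C:7](=[O:1])[S:5][CH2:6][C:9](c1ccc(C#N)cc1)=[CH2:8]`. C7 carries a methyl group, O1 and S5. O1 leads to the methylene C8, which is joined to C9. C9 bears a phenyl ring with a cyano group opposite, and also the terminal methylene C6. The step drawn here, read from left to right, is a concerted [3,3] rearrangement of an O-allylic thiono compound to the S-allylic thiolo compound.

What has to change? S5-C6 forms and O1-C8 breaks. C7-O1 rises to a double bond and S5-C7 drops to a single bond. C8-C9 rises to a double bond and C9-C6 drops to a single bond. At the saddle point the reacting atoms form a ring of six atoms, in a chair.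

What should one expect from these structures alone? The forecaster reasoned that a carbon-oxygen double bond with a carbon-sulfur single bond would be far more stable than the reverse pairing. It expected the weak thiocarbonyl pi bond to release energy on becoming a carbonyl group. The forecaster thought the weak thiocarbonyl bond and the long carbon-sulfur bond would make the six-membered transition state loose and early. It expected a barrier below that of an ordinary Claisen shift.

What must be settled before any number can answer this? Which energy is meant, and where the count starts. Energies are given in electronic energy at ωB97M-V/def2-TZVP//B3LYP-D3(BJ)/def2-SVP in the gas phase, unless something else is named, and a barrier is counted from the reactant at its lowest located minimum.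

How high, then, is the saddle point? The calculation gives a 33.5 kcal/mol barrier in electronic energy above the reactant at its lowest located minimum at ωB97M-V/def2-TZVP//B3LYP-D3(BJ)/def2-SVP in the gas phase. The blind forecast of 24.0 kcal/mol for the barrier in electronic energy above the reactant at its lowest located minimum at ωB97M-V/def2-TZVP//B3LYP-D3(BJ)/def2-SVP in the gas phase came out 9.5 kcal/mol too low.

Is the bare electronic energy the whole question? Zero-point energy comes next, and with it the step has a 31.6 kcal/mol barrier in electronic energy with zero-point energy above the reactant at its lowest located minimum at ωB97M-V/def2-TZVP//B3LYP-D3(BJ)/def2-SVP in the gas phase. The following kind of energy brings a 31.5 kcal/mol barrier in enthalpy above the reactant at its lowest located minimum at ωB97M-V/def2-TZVP//B3LYP-D3(BJ)/def2-SVP in the gas phase. The free energy of activation is the free-energy difference between the saddle point and the reactant, the quantity that enters the rate of the step. Here the step shows a 32.2 kcal/mol barrier in free energy (harmonic, 1 atm) above the reactant at its lowest located minimum at ωB97M-V/def2-TZVP//B3LYP-D3(BJ)/def2-SVP in the gas phase. What of the low modes? Handled another way, they give a 32.0 kcal/mol barrier in free energy (low modes after Grimme, 1 atm) above the reactant at its lowest located minimum at ωB97M-V/def2-TZVP//B3LYP-D3(BJ)/def2-SVP in the gas phase. And the standard state? The other choice gives a 32.2 kcal/mol barrier in free energy (harmonic, 1 M) above the reactant at its lowest located minimum at ωB97M-V/def2-TZVP//B3LYP-D3(BJ)/def2-SVP in the gas phase, and with the low modes treated as before, a 32.0 kcal/mol barrier in free energy (low modes after Grimme, 1 M) above the reactant at its lowest located minimum at ωB97M-V/def2-TZVP//B3LYP-D3(BJ)/def2-SVP in the gas phase.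

What if the count starts elsewhere? The minimum at the reactant end of the path is a starting point of its own, and from it the calculation has a 32.5 kcal/mol barrier in electronic energy above the minimum at the reactant end of the path at ωB97M-V/def2-TZVP//B3LYP-D3(BJ)/def2-SVP in the gas phase.

Where does the step lead? The path closes with a reaction energy in electronic energy between the minima at the two ends of the path at ωB97M-V/def2-TZVP//B3LYP-D3(BJ)/def2-SVP in the gas phase that comes to -13.7 kcal/mol. The path also has a reaction energy in electronic energy between the minima at the two ends of the path at B3LYP-D3(BJ)/def2-SVP in the gas phase that comes to -11.8 kcal/mol. The two sides also have a reaction energy in electronic energy between the separate, relaxed molecules of the two sides at ωB97M-V/def2-TZVP//B3LYP-D3(BJ)/def2-SVP in the gas phase that comes to -13.9 kcal/mol. The blind forecast of -17.0 kcal/mol for the reaction energy in electronic energy between the separate, relaxed molecules of the two sides at ωB97M-V/def2-TZVP//B3LYP-D3(BJ)/def2-SVP in the gas phase came out 3.1 kcal/mol too low.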